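`CC[S@@:4](=O)c1ccccc1Cl.C[C:5](=[O:8])[O:6][OH:3]`

Four bonds to keep track of here: S4-O3 and H3-O8 form, O3-H3 and O3-O6 break, all in this reaction: `CC[S@@:4](=O)c1ccccc1Cl.C[C:5](=[O:8])[O:6][OH:3]>>CC[S@@:4](=O)(c1ccccc1Cl)=[O:3].C[C:5]([OH:8])=[O:6]`. The step drawn here, read from left to right, is an oxidation of a sulfoxide to a sulfone by a peracid.

Now the partners, one at a time. The sulfoxide `CC[S@@:4](=O)c1ccccc1Cl` carries three groups on S4: an oxo oxygen, an ethyl group and a benzene ring. That oxo oxygen has no label: it stays on S4 from one side of the arrow to the other, and none of the four bonds touches it. The ring bears a chlorine on the carbon next to the one bonded to S4, so the chloro group stands ortho to the sulfur. S4 is also drawn with a defined configuration in the sulfoxide.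

The peracid `C[C:5](=[O:8])[O:6][OH:3]` is peracetic acid. Its chain runs from a methyl group to C5, which holds the carbonyl oxygen O8, and on through O6 and O3 to H3. So O3 is the terminal oxygen of the peroxide link, bonded to O6 and H3 and to nothing else.

Reading across the arrow, O3 leaves O6 and H3 and ends on S4. S4-O3 is the new bond, and S4 now holds two oxo oxygens, the ethyl group and the chlorophenyl ring: that is the sulfone `CC[S:4](=O)(=[O:3])c1ccccc1Cl`. H3 ends on O8, so H3-O8 is the second new bond. At C5 the drawing swaps its two oxygens: C5-O8 drops to a single bond, and O6-C5 rises to a double bond. O8 starts as the carbonyl oxygen and ends as the hydroxyl oxygen, while O6 starts in the peroxide link and ends as the carbonyl oxygen. The methyl group stays on C5, and what comes out is acetic acid, `CC(=O)O`. The ethyl group, the ring and its chlorine pass through unchanged, and every species is drawn neutral.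

At B3LYP-D3(BJ)/def2-SVP in the gas phase: electronic energies, counted from the complex of the two partners; a bond's progress is the share made of its change in Wiberg bond order between the path's two ends. 22.6 kcal/mol up to the saddle point, -52.8 kcal/mol from end to end of the path. At the saddle point S4-O3 measures 2.08 Å (bond order 0.37), H3-O8 measures 1.61 Å (bond order 0.16), O3-H3 measures 1.02 Å (bond order 0.70) and O3-O6 measures 1.82 Å (bond order 0.50). At the saddle point the four forming and breaking bonds have come 28% of their way on the mean; its class, 47 steps computed alike, has a median of 24%, with eight of ten from 21% to 26%: this step lies over the upper end of that span. Halved at the median of their reaction energies, -64.1 kcal/mol, these steps show a median of 23% at the saddle points of the more downhill half and of 25% in the other half: 2 points apart, the more downhill half the less far along, but step by step the tie is weak (a correlation of +0.46 between reaction energy and progress; under +0.50): in this class the two halves do not part clearly; this step is of the less downhill half. Three classes, computed alike and ordered by their median reaction energies, each with that median and, behind it, the median of how far the bonds have come at its saddle points: this step's class, 47 steps: -64.1 kcal/mol, 24%; a haloboration of an alkyne, boron and the halogen adding to one side over four centres, 35 steps: -12.2 kcal/mol, 41%; a [2+2] cycloreversion of a beta-lactone to a ketene and a carbonyl compound, 167 steps: +25.3 kcal/mol, 62%. In this step's class the bonds have come within 3 points of the class's median in eight of ten or more of the steps: so much to allow for on a next step of the class. Oxidised sulfur needs a larger basis than def2-SVP. On the same geometries the more reliable ωB97M-V/def2-TZVP gives this step a reaction energy of -71.1 kcal/mol. At ωB97M-V/def2-TZVP the median reaction energy for this step's class would be about -78 kcal/mol in place of -64.1 kcal/mol.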